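The question: how high is the barrier of the step `CC[C:7]#[N+:1][O-:9].COC(=O)[C:6](F)=[CH2:5]>>CC[C:7]1=[N:1][O:9][C@:6](F)(C(=O)OC)[CH2:5]1`, and what does each kind of energy give for it?

In `CC[C:7]#[N+:1][O-:9]`, C7 carries an ethyl group and is triply bonded to N1, which carries O9. In `[CH2:5]=[C:6](F)C(=O)OC`, C6 carries the fluorine and the ester group, while C5 is a bare methylene end. As drawn, from left to right, this step is a 1,3-dipolar cycloaddition of a nitrile oxide to an alkene. C7-C5 and O9-C6 form as new bonds, C5-C6 drops to a single bond, and C7-N1 drops to a double bond. The ring of the drawn product has five atoms.

The forecaster reasoned that the ester group on C6 would make the alkene electron poor and favour attack by the carbon end of the dipole. It expected the barrier to lie below that of a plain alkene. The forecaster thought the fluorine on C6 would pull the C7-C5 interaction further forward. It expected little cost from the ethyl group on C7. For the overall step, the forecaster reasoned that two new single bonds and the loss of the dipole's charge separation should make the step downhill. It expected the new fluorinated quaternary centre at C6 to offset this slightly.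

Energies are given in electronic energy at ωB97M-V/def2-TZVP//B3LYP-D3(BJ)/def2-SVP in the gas phase, unless something else is named, and a barrier is counted from the separated molecules. The calculation gives an 11.4 kcal/mol barrier in electronic energy above the separated molecules at ωB97M-V/def2-TZVP//B3LYP-D3(BJ)/def2-SVP in the gas phase. The blind forecast of 10.0 kcal/mol for the barrier in electronic energy above the separated molecules at ωB97M-V/def2-TZVP//B3LYP-D3(BJ)/def2-SVP in the gas phase lies 1.4 kcal/mol under the calculated value and counts as a hit.

Zero-point energy is the vibrational energy that a molecule keeps even at absolute zero. With that term included, the saddle point shows a 12.0 kcal/mol barrier in electronic energy with zero-point energy above the separated molecules at ωB97M-V/def2-TZVP//B3LYP-D3(BJ)/def2-SVP in the gas phase. One rung on stands an 11.7 kcal/mol barrier in enthalpy above the separated molecules at ωB97M-V/def2-TZVP//B3LYP-D3(BJ)/def2-SVP in the gas phase. The next rung is a 24.4 kcal/mol barrier in free energy (harmonic, 1 atm) above the separated molecules at ωB97M-V/def2-TZVP//B3LYP-D3(BJ)/def2-SVP in the gas phase. Going from electronic energy to free energy (harmonic, 1 atm) at B3LYP-D3(BJ)/def2-SVP in the gas phase raises the barrier, counted from the separated molecules, by 13.0 kcal/mol. The treatment of the low modes brings a 25.3 kcal/mol barrier in free energy (low modes after Grimme, 1 atm) above the separated molecules at ωB97M-V/def2-TZVP//B3LYP-D3(BJ)/def2-SVP in the gas phase. The standard state is the final variable, with a 22.5 kcal/mol barrier in free energy (harmonic, 1 M) above the separated molecules at ωB97M-V/def2-TZVP//B3LYP-D3(BJ)/def2-SVP in the gas phase and a 23.4 kcal/mol barrier in free energy (low modes after Grimme, 1 M) above the separated molecules at ωB97M-V/def2-TZVP//B3LYP-D3(BJ)/def2-SVP in the gas phase.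

The step leads to the five-membered ring, and the path closes with a -48.6 kcal/mol reaction energy in electronic energy between the minima at the two ends of the path at ωB97M-V/def2-TZVP//B3LYP-D3(BJ)/def2-SVP in the gas phase. A second figure for these ends is a -38.7 kcal/mol reaction energy in electronic energy between the minima at the two ends of the path at B3LYP-D3(BJ)/def2-SVP in the gas phase. The third figure is a -54.5 kcal/mol reaction energy in electronic energy between the separate, relaxed molecules of the two sides at ωB97M-V/def2-TZVP//B3LYP-D3(BJ)/def2-SVP in the gas phase. The blind forecast of -50.0 kcal/mol for the reaction energy in electronic energy between the separate, relaxed molecules of the two sides at ωB97M-V/def2-TZVP//B3LYP-D3(BJ)/def2-SVP in the gas phase lies 4.5 kcal/mol over the calculated value.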